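`O=c1o[c:5](-c2ccccc2)[cH:3][cH:4][cH:2]1.CS[C:7]#[CH:6]>>CS[C:7]1=[CH:6][C@H:2]2C(=O)O[C@:5]1(c1ccccc1)[CH:3]=[CH:4]2`

`O=c1o[c:5](-c2ccccc2)[cH:3][cH:4][cH:2]1.C[C:7]#[CH:6]>>C[C:7]1=[CH:6][C@H:2]2C(=O)O[C@:5]1(c1ccccc1)[CH:3]=[CH:4]2`

Read from left to right, both reactions drawn here are of one class: each is a Diels-Alder reaction of a 2-pyrone with an alkyne.

The two structures differ at one place: the group on C7 of the alkyne is methylthio in the methylthio member and methyl in the methyl member. The other partner is the same in both, a pyrone: a six-membered ring that holds one ring oxygen, a ring carbonyl group and four further carbons. These four run C5, C3, C4, C2, with C5 bound to the ring oxygen and C2 bound to the carbonyl carbon. C5 carries a phenyl group; C3, C4 and C2 each carry one hydrogen. The alkyne is terminal: C6 carries a hydrogen, and C7 carries the varied group, through sulfur in the methylthio member and through carbon in the methyl member. In each reaction two bonds form, C2-C6 and C5-C7, and no bond breaks as drawn. C3-C5 drops to a single bond, and so does C2-C4; C4-C3 rises to a double bond; C6-C7 is a triple bond in the alkyne and a double bond in the product. The varied group stands directly on C7, an atom that gains a bond. Each product is a bicyclic lactone with bridgeheads C2 and C5, linked by three bridges: C6-C7, which bears the varied group; C4-C3; and the ester link of carbonyl carbon and ring oxygen.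

The zero of both barriers is the separated molecules; at 1.0 kcal/mol or less a gap counts as too close to call; each structure is the one optimised at B3LYP-D3(BJ)/def2-SVP, whatever the level of its energy; the numbers compared are electronic energies in the gas phase.

The methylthio member's barrier stands at 15.8 kcal/mol and the methyl member's at 20.2 kcal/mol at B3LYP-D3(BJ)/def2-SVP: the methylthio member has the lower one, by 4.4 kcal/mol.

At ωB97M-V/def2-TZVP the barrier is 20.6 kcal/mol for the methylthio member and 24.5 kcal/mol for the methyl member; the methylthio member's is the lower by 3.9 kcal/mol.

The methylthio member's barrier moves by +4.8 kcal/mol from B3LYP-D3(BJ)/def2-SVP to ωB97M-V/def2-TZVP, the methyl member's by +4.3 kcal/mol; with its sign, as the methyl member's barrier less the methylthio member's, the gap reads +4.4 kcal/mol and then +3.9 kcal/mol: a move of 0.5 kcal/mol.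

For the 533 pairs counted in this class, which 315 reactions make up, a single barrier moves by a median of 4.6 kcal/mol, the gap of a pair by a median of 0.6 kcal/mol, signs left aside; eight of ten gaps keep within 1.4 kcal/mol; the order that is called at B3LYP-D3(BJ)/def2-SVP, in 344 pairs, stands at ωB97M-V/def2-TZVP in 251, is turned round in 14 and is too close to call in 79; the count holds this pair too.

If a further pair of this class is in question, what the gap is at B3LYP-D3(BJ)/def2-SVP serves as the estimate at ωB97M-V/def2-TZVP, and 1.4 kcal/mol is what eight of ten keep within; the barriers themselves move at least twice as far: 4.6 kcal/mol in the median against 0.6 kcal/mol; what is counted is how the change of level carries through a pair, not the error of either level.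

Worked on this pair: a move of 0.5 kcal/mol, within the 1.4 kcal/mol that eight of ten keep; the pair's order holds: the methylthio member has the lower barrier at B3LYP-D3(BJ)/def2-SVP and at ωB97M-V/def2-TZVP.

How often such an estimate holds was counted on some computed cases of the class; for further cases it may hold less often.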